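`O=[S@@:8]1[O:7][CH2:4][CH:2]=[CH:5][C@@H:9]1c1ccoc1`

The six-membered ring of the reactant runs through S8, O7, C4, C2, C5 and C9. S8 carries an exocyclic oxygen and is bonded to O7 and C9. C9 carries the furan ring, and its other ring neighbour, C5, is joined by a double bond to C2. C4 is a methylene group between C2 and O7. The reaction as drawn is `O=[S@@:8]1[O:7][CH2:4][CH:2]=[CH:5][C@@H:9]1c1ccoc1>>O=[S:8]=[O:7].c1cc(/[CH:9]=[CH:5]\[CH:2]=[CH2:4])co1`. As drawn, from left to right, this step is a retro-hetero-Diels-Alder loss of sulfur dioxide from a sultine to a diene. The bonds C9-S8 and C4-O7 break. In the drawn products, C9-C5 and C2-C4 are double bonds, C5-C2 is a single bond, and O7-S8 is a double bond of sulfur dioxide. At the transition state the reacting atoms form a ring of six atoms, and its shape is exo.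

How high is the saddle point between these structures? Which number does each kind of energy attach to it, and from which starting point? What follows is electronic energy at ωB97M-V/def2-TZVP on geometries from B3LYP-D3(BJ)/def2-SVP in the gas phase wherever nothing else is named, with each barrier counted from the reactant at its lowest located minimum. On that convention, the step faces a 30.7 kcal/mol barrier in electronic energy above the reactant at its lowest located minimum at ωB97M-V/def2-TZVP//B3LYP-D3(BJ)/def2-SVP in the gas phase.

Zero-point energy is the vibrational energy that a molecule retains in its lowest vibrational state. Once this term enters, the step has a 29.1 kcal/mol barrier in electronic energy with zero-point energy above the reactant at its lowest located minimum at ωB97M-V/def2-TZVP//B3LYP-D3(BJ)/def2-SVP in the gas phase. Enthalpy comes next, with a 29.2 kcal/mol barrier in enthalpy above the reactant at its lowest located minimum at ωB97M-V/def2-TZVP//B3LYP-D3(BJ)/def2-SVP in the gas phase. The step then shows a 29.6 kcal/mol barrier in free energy (harmonic, 1 atm) above the reactant at its lowest located minimum at ωB97M-V/def2-TZVP//B3LYP-D3(BJ)/def2-SVP in the gas phase. Treating the low modes separately gives a 29.1 kcal/mol barrier in free energy (low modes after Grimme, 1 atm) above the reactant at its lowest located minimum at ωB97M-V/def2-TZVP//B3LYP-D3(BJ)/def2-SVP in the gas phase. A change of standard state turns the harmonic figure into a 29.6 kcal/mol barrier in free energy (harmonic, 1 M) above the reactant at its lowest located minimum at ωB97M-V/def2-TZVP//B3LYP-D3(BJ)/def2-SVP in the gas phase. The same change applied to the treatment of the low modes gives a 29.1 kcal/mol barrier in free energy (low modes after Grimme, 1 M) above the reactant at its lowest located minimum at ωB97M-V/def2-TZVP//B3LYP-D3(BJ)/def2-SVP in the gas phase.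

From where is the climb counted? All figures so far start from the reactant at its lowest located minimum. The reactant end of the path is a minimum of its own and offers a second starting point. Counted from there, the step has a 24.1 kcal/mol barrier in electronic energy above the minimum at the reactant end of the path at ωB97M-V/def2-TZVP//B3LYP-D3(BJ)/def2-SVP in the gas phase.

Where does the step lead? It ends at sulfur dioxide, `O=S=O`, and the diene `C=C/C=C\c1ccoc1`. The step has a reaction energy in electronic energy between the minima at the two ends of the path at B3LYP-D3(BJ)/def2-SVP in the gas phase that comes to 1.9 kcal/mol. The path shows a reaction energy in electronic energy between the minima at the two ends of the path at ωB97M-V/def2-TZVP//B3LYP-D3(BJ)/def2-SVP in the gas phase that comes to -0.5 kcal/mol.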